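Nothing is taken on trust here; each claim waits for its number. At the reactant end two separate molecules lie side by side, and every bond is still as drawn. One is `Br[C:5]#[N+:1][O-:4]`, a chain of bromine, C5, N1 and O4, with the positive formal charge on N1 and the negative one on O4. The other is `C=CCOC(=O)[CH:9]=[CH2:7]`, an ester with two alkene groups; the labelled one, C7-C9, is joined through C9 to the carbonyl carbon, while the unlabelled one belongs to the allyl group and stays as it is. The product is `C=CCOC(=O)[C@@H:9]1[O:4][N:1]=[C:5](Br)[CH2:7]1`.

What has to change can be read off these drawings. C5-C7 forms, and O4-C9 forms. C5-N1 drops to a double bond, and C7-C9 drops to a single bond. The formal charges on N1 and O4 are gone in the product. The product ring holds O4, N1, C5, C7 and C9, five atoms as drawn, with bromine still on C5 and the ester group on C9.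

The drawings leave several things open. Where on the path does the transition state lie? How high is it? How long are the two new bonds there, and what bond order does each have? Is there one stage of bond change or several?

A convention is needed for any of this. For the energies, the level is B3LYP-D3(BJ)/def2-SVP in the gas phase and the energies are given in electronic energy, unless something else is named; a barrier is counted from the complex of the two partners. For the bonds, the bond orders are of Wiberg's kind, in the IAO basis.

Begin with the number of stages, which decides how many saddle points must be sought. Along the path the bonds change in one stage. In that single saddle point the reacting atoms form a ring of five atoms, and the calculation labels the ester carbonyl group s-cis to the reacting C7-C9 double bond.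

Now the top of the path, where the things to look at are the distances from C5 to C7 and from O4 to C9. The calculation finds that at 28% of the stretch of the path in which the bonds change the electronic energy at B3LYP-D3(BJ)/def2-SVP in the gas phase is 9.7 kcal/mol above the complex of the two partners, with C5-C7 at 2.23 Å (bond order 0.27), O4-C9 at 2.45 Å (0.16). As for its position, judged by how far the bond changes have come, the transition state is early.

How much weight does that height bear? It is worth one check with a second method on the same geometry. The path's own value is a barrier in electronic energy above the complex of the two partners at B3LYP-D3(BJ)/def2-SVP in the gas phase that comes to 9.7 kcal/mol. The second method yields a barrier in electronic energy above the complex of the two partners at ωB97M-V/def2-TZVP//B3LYP-D3(BJ)/def2-SVP in the gas phase that comes to 13.0 kcal/mol.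

How does each new bond proceed beyond the top? On the carbon side, C5-C7 is half changed at 43% of the stretch of the path in which the bonds change. On the oxygen side, O4-C9 is half changed at 58% of that stretch.

What remains to be known is the state of the ring close to the product end: the same two distances, and the energy relative to the starting complex. In the computed path, at 97% of the stretch of the path in which the bonds change the electronic energy at B3LYP-D3(BJ)/def2-SVP in the gas phase is 34.2 kcal/mol below the complex of the two partners, with C5-C7 at 1.54 Å (bond order 0.98), O4-C9 at 1.65 Å (0.81).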